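A: The benzofuran ring, the ruthenium and the ligands around it all stay in place on both sides of this step, which brings a benzofuran aldehyde to a ruthenium dihydride: `c1ccc2c([CH:6]=[O:4])coc2c1.[RuH2:3]<-1<-2(<-[C-]#[O+])<-[P](CC[NH:5]2CC[P]1(C)C)(C)C>>c1ccc2c([CH2:6][O-:4])coc2c1.[RuH+:3]<-1<-2(<-[C-]#[O+])<-[NH:5](CC[P]2(C)C)CC[P]1(C)C`

B: The aldehyde carbon C6 sits on the furan ring, which is fused to a benzene ring. What sits on the metal?

A: The ligands on Ru3 at the start include carbon monoxide and an amine pincer with two dimethylphosphino arms. The metal also carries H3 and a second hydride, and the amine nitrogen N5 carries H5. At the start the two drawn molecules form a single complex.

B: What does the step do as a whole?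

A: As drawn, the step is a hydride transfer from ruthenium to a carbonyl carbon, which gives an ion pair.

B: Which bonds take part?

A: In the drawing C6-H3 forms while Ru3-H3 breaks. A neural network potential named OrbMol v2 supplied both geometries and energies.

B: What did the forecaster have in hand?

A: The forecaster was given the structures, the type of step, the method and a remark on the start, but no number. It reasoned that the two hydrides, opposite each other on the metal, made each one strongly hydridic. The forecaster judged that the carbon monoxide opposite the amine removed some density, that the electron-rich dimethylphosphino arms returned it, and that H3 would therefore leave easily. It reasoned that the vacated site need not be filled at once, as the pincer and the carbon monoxide stabilised the cation left behind. It expected H5 to hydrogen-bond to O4, first polarising the carbonyl and then holding the developing alkoxide, as the main compensation for charge separation in the gas phase. It judged that the electron-rich benzofuran ring made C6 somewhat less electrophilic than in a simple aromatic aldehyde, which raised the barrier slightly. It reasoned that the unsupported ion pair lay fairly high in energy, which kept the saddle point from being extremely early, while the strong hydride and the hydrogen bond held the barrier down. The forecaster concluded that the transfer would be somewhat early and reactant-like, with Ru3-H3 only moderately stretched.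

B: Now the energies. OrbMol v2 imitates ωB97M-V/def2-TZVPD; a small network trained at that level on similar steps corrected the electronic energies.

A: Does anything stay out of them?

B: Electronic energies hold no zero-point energy, and a hydrogen moves in this step. The zero is the starting form, with gas-phase electronic energy.

A: The step carries a barrier of 3.3 kcal/mol.

B: The barrier counts from a single conformer and arrangement of the partners, and a lower one may exist.

A: On the barrier the forecaster offered 8.0 kcal/mol, which is 4.7 kcal/mol too high.

B: How do the two ends of the step compare?

A: End minus start comes to -0.8 kcal/mol, and the two count as level. At this level of theory, measured from the starting complex, the ion pair lies lower than the forecaster expected.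

B: How far has the new bond come at the saddle point?

A: C6-H3 measures 1.65 Å at the saddle. The guess for C6-H3 in the transition structure, 1.62 Å, came out 0.03 Å too short.

B: And the bond that breaks?

A: Ru3-H3 is 1.75 Å at the transition state. For Ru3-H3 at the saddle the guess came to 1.80 Å, 0.05 Å too long.

B: What links the amine to the aldehyde oxygen there?

A: At the saddle point O4···H5 is 1.83 Å, and at the saddle point N5-H5 measures 1.03 Å.

B: What about the angles along the two links?

A: The angle Ru3-H3-C6 is 144° in the transition structure, and the angle N5-H5-O4 measures 155° in the transition state.

B: And the carbonyl and the amine on the metal?

A: At the transition state O4-C6 stands at 1.25 Å, and Ru3-N5 is 2.18 Å at the saddle point.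

B: Where does H3 sit after the step?

A: It is not drawn, but at the end H3 is still held by Ru3 as well.

B: And H5?

A: H5 stays on N5, and at the end it holds O4 in an ion pair, and its own move was not followed.

B: What about bond lengths at the two ends?

A: Bond lengths at the start and the end are left out, as too few were checked.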